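In this case the forecaster could see the drawn reaction, the bonds that change, the level of calculation and the medium; it could see no number from the calculation. The reaction as drawn is `o1c(C)cc2cc(ccc12)[C@@H](/C=C\CO[c:7]1[cH:1][cH:2]c(c(c1)C)OCC(=O)O)C#Cc1sc(cc1)C.[CH3:6]>>c1(ccc2oc(C)cc2c1)[C@H](C#Cc1sc(C)cc1)/C=C\CO[C:7]1=CC(C)=C([CH:2][C@H:1]1[CH3:6])OCC(O)=O`. The change drawn is an addition of a small carbon radical to a ring carbon of a six-membered aromatic ring.

The six-membered ring of the substrate bears two ether oxygens para to each other, one of them on C7. C1 carries a hydrogen and is bonded to C2 and C7. The long side chain on the oxygen at C7 is drawn with the same connections on both sides. In the drawn product C1 is a saturated ring carbon bearing the methyl group, and the unpaired electron is drawn on C2. C1-C6 forms, C1-C2 falls to a single bond, and C7-C1 turns into a single bond.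

The forecaster reasoned that the main cost should be the partial loss of the ring's aromatic character. It assumed that a nearly neutral methyl radical should show only modest polar effects. The forecaster reasoned from addition to plain benzene as its reference. Stabilisation of the radical positions by the substituents should lower the barrier slightly. Attraction between the incoming radical and this large molecule should lower it as well. The ether chain on the neighbouring carbon should add a small penalty.

For the geometry, the forecaster concluded that the step should be clearly exothermic. It inferred an early transition state, with the methyl carbon distant from C1. It expected C1-C6 to have a length typical of methyl addition to an arene. The activated ring might stretch that length slightly.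

Now the calculation. The scale is gas-phase electronic energy, from the isolated molecules. The neural network potential OrbMol v2 yielded the energies and coordinates.

The step as a whole comes with a -20.2 kcal/mol reaction energy between the separate, relaxed molecules of both sides. For the climb itself the calculation returns a barrier that comes to 7.3 kcal/mol. The blind forecast of 6.5 kcal/mol for the barrier proved 0.8 kcal/mol too low. The path began from a single starting conformer.

The geometry comes next, with the two ring bonds at C1. The optimised structures give C1-C2 at 1.39 Å at the path's reactant end and C7-C1 measuring 1.39 Å at the path's reactant end. Next come C1-C2 measuring 1.41 Å in the transition state and C7-C1 measuring 1.41 Å at the saddle. Then come C1-C2 measuring 1.50 Å at the product end and C7-C1 measuring 1.50 Å at the end of the path. For the forming bond the computed values are C1-C6 measuring 1.54 Å at the path's product end and C1-C6 measuring 2.20 Å at the saddle. The guess of 2.32 Å for C1-C6 proved 0.12 Å too long. The potential stands in for ωB97M-V with def2-TZVPD. A shift fitted to DFT on similar steps raised the energy of the separated reactants by four tenths of a kcal/mol.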